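At the reactant end of the path every bond stands as drawn on the left-hand side of `C/[C:4]([CH3:3])=[C:2](\Oc1ccccc1)[CH:6]=[O:7]>>C[C:4](=[CH2:3])/[C:2](Oc1ccccc1)=[CH:6]\[OH:7]`. The carbon C2 carries a phenoxy group through its ether oxygen and is joined to the formyl carbon C6, whose carbonyl oxygen is O7. C2 is also doubly bonded to C4, and C4 bears two methyl groups. One of these methyl groups has the carbon C3, and one of its three hydrogens is named H3. The phenyl ring and the ether oxygen keep all their bonds on both sides of the arrow, and so does the second methyl group. On the right-hand side the former H3 is bonded to O7, and C3 has become a methylene end.

As drawn, from left to right, this step is a [1,5] sigmatropic shift of hydrogen from a methyl group, cis to the carbonyl group, to the oxygen of an enone or enal, giving a dienol.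

H3-C3 breaks and H3-O7 forms. Along the chain C3, C4, C2, C6, O7 the drawn double bonds shift as well: C3-C4 rises to a double bond, C4-C2 drops to a single bond, C2-C6 rises to a double bond and C6-O7 drops to a single bond. The energy of this change and the place of its transition state lie beyond the drawing and belong to the calculation. What follows is electronic energy at B3LYP-D3(BJ)/def2-SVP in the gas phase wherever nothing else is named, with each barrier counted from the minimum at the reactant end of the path. Bond orders are Wiberg bond orders in the IAO basis.

The atom to watch on the climb is H3, read through its distances to O7 and C3. 24% into the stretch of the path in which the bonds change, the electronic energy at B3LYP-D3(BJ)/def2-SVP in the gas phase stands at 17.3 kcal/mol above the minimum at the reactant end of the path; H3-O7 is 1.61 Å long (bond order 0.11), H3-C3 is 1.12 Å long (0.79).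

Where does the transition state lie? The transition state comes at 46% of the stretch of the path in which the bonds change. How high is that transition state above the reactant? The calculation gives a barrier of 29.2 kcal/mol at B3LYP-D3(BJ)/def2-SVP in the gas phase, in electronic energy, above the minimum at the reactant end of the path. Beside it stands a barrier of 31.5 kcal/mol at ωB97M-V/def2-TZVP//B3LYP-D3(BJ)/def2-SVP in the gas phase, in electronic energy, above the minimum at the reactant end of the path. How far along in bond order are the forming and breaking bonds at the transition state? At the transition state the two forming and breaking bonds stand, on average, at 54% of their change in bond order; under 40% counts as early and over 60% as late, so it is central; the per cent of the stretch measures something else, the place on the way. Along the path the bonds change in one stage.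

The descent brings the reader back to H3, with its distances to O7 and C3. 97% into the stretch of the path in which the bonds change, the electronic energy at B3LYP-D3(BJ)/def2-SVP in the gas phase stands at 16.4 kcal/mol above the minimum at the reactant end of the path; H3-O7 is 0.98 Å long (bond order 0.77), H3-C3 is 1.91 Å long (0.07). At 97% of that stretch the path is not yet at its end: the energy there lies 3.9 kcal/mol above the minimum at the product end of the path. The step has a reaction energy of 12.5 kcal/mol at B3LYP-D3(BJ)/def2-SVP in the gas phase, in electronic energy, between the minima at the two ends of the path.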